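The bonds to make and break, as you read them off `Cc1ccc([C:5]#[C:6][CH2:2][N+:8](C)(C)[O-:3])cc1>>Cc1ccc([C:5](=[C:6]=[CH2:2])[O:3][N:8](C)C)cc1`: C5-O3 forms and C2-N8 breaks. As drawn, from left to right, this step is a [2,3] shift of propargylamine N-oxides to O-allenyl hydroxylamines.

What sits around these atoms? N8 carries two methyl groups and the positive formal charge, and O3, bonded to N8, carries the negative one. C2 is a methylene group between N8 and C6, and C5 bears the aryl ring with its methyl group. Trace the chain yourself: O3, N8, C2, C6, C5. The carbons rearrange as well: C6-C2 rises to a double bond, and C5-C6, drawn triple on the left, is drawn double on the right. O3 stays on N8 throughout.

That leaves you with some open questions. How long are the two reacting bonds at the saddle point? Which has come further? Where does the charge go?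

Take the lengths. You begin with C2-N8 measuring 1.54 Å at the reactant end of the path. The optimised saddle point has C5-O3 at 2.16 Å and C2-N8 at 2.04 Å at the transition state, and the product has C5-O3 measuring 1.38 Å at the product end of the path. Is this a true saddle point? It has a single imaginary frequency of 133i cm-1, and of the stretching of the two forming and breaking bonds in the imaginary mode, C5-O3 makes up 81%.

Now for bond orders and charges, a word on their meaning: bond orders are Wiberg bond orders in the IAO basis and charges are IAO charges, at B3LYP-D3(BJ)/def2-SVP. The calculation has a C5-O3 bond order of 0.27 at the transition state and a C2-N8 bond order of 0.43. How far is that along each bond's path? C5-O3 stands at 26% of its change in bond order, and C2-N8 stands at 51% of its change in bond order. Which bond has come further, then? At the transition state, C2-N8 is further along than C5-O3.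

Where does the whole structure lie between reactant and product? On average the two forming and breaking bonds stand at 39% of their change in bond order at the transition state, and the transition state is early.

What about the charge on the oxygen as it reaches toward carbon? You compare O3 with a charge of -0.70 e at the reactant end of the path with O3 with a charge of -0.49 e at the transition state. At its partner, the comparison is C5 with a charge of -0.03 e at the reactant end of the path against C5 with a charge of 0.05 e at the transition state.

Only now comes the question of height. What follows is free energy (harmonic, 1 M) at ωB97M-V/def2-TZVP on geometries from B3LYP-D3(BJ)/def2-SVP in the gas phase wherever nothing else is named, with each barrier counted from the reactant at its lowest located minimum. The calculation gives a 22.7 kcal/mol barrier at ωB97M-V/def2-TZVP//B3LYP-D3(BJ)/def2-SVP in the gas phase, in free energy (harmonic, 1 M), above the reactant at its lowest located minimum.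

And where does the step end? It closes with a -13.9 kcal/mol reaction energy at ωB97M-V/def2-TZVP//B3LYP-D3(BJ)/def2-SVP in the gas phase, in free energy (harmonic, 1 M), between the reactant and the product, each at its lowest located minimum.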